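Here is the drawn structure: `[cH:11]1cnc2[nH]c(-c3ccccc3)[cH:3][c:2]2[c:12]1-[c:4]1[c:10]([n:5]c([nH:7]1)SC)-[c:6]1ccc(c[cH:9]1)F`. Start at the methylthio end, step into the five-membered imidazole ring, and walk through N5 to C10 and on to C4. C4-C12 is the moving part, and it reaches a six-membered pyridine ring fused to a pyrrole that carries a phenyl group. The step is the passage of two joined aromatic rings through a common plane. Around C4-C12, C10 bears an aryl ring, N7 bears a hydrogen, C2 belongs to a fused ring and C11 bears a hydrogen. The energies and geometries come from OrbMol v2, a neural network potential.

The forecaster saw only the drawing and the motion, and read the flat form as two crowded contacts at once. The fluorophenyl on C10 pushed at H11 on C11, much as neighbours do on a biaryl, though that ring could turn edge-on to soften the push. On the other side, H7 on N7 pointed past C2 at H3 on the pyrrole, a hydrogen-to-hydrogen clash like that in an aryl naphthalene, eased a little by the wide exterior angles of the five-membered ring. The forecaster judged that conjugation between the electron-rich and electron-poor rings favoured flatness only modestly and could not beat this crowding. The forecast therefore settled on a clearly twisted start, past a simple biaryl yet short of perpendicular, as the five-membered ring splayed its neighbours away and some conjugation survived. For the barrier, the forecaster pictured both contacts forced together in the plane, with bond angles opening and the fluorophenyl turning almost perpendicular to its imidazole. That strain looked worth more than a simple biaryl's and akin to a peri-hindered aryl naphthalene with an extra neighbour, partly paid back by regained conjugation and ring flexing.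

Now for what came out of the calculation. Barriers start from the starting form, as gas-phase electronic energy, unless said otherwise. The path crosses a saddle point 4.5 kcal/mol above the start in electronic energy and carries a free energy barrier of 5.1 kcal/mol at 298 K (low modes after Grimme). One initial conformer lies behind the barrier. The guess for the barrier in electronic energy, 9.0 kcal/mol, was 4.5 kcal/mol too high. The end minus the start comes to 0.1 kcal/mol in electronic energy, and the two count as level. In free energy at 298 K the end lies at 0.2 kcal/mol against the start. The potential was built to copy ωB97M-V with def2-TZVPD.

Next, the geometry. At the saddle point C10 faces C11 and N7 faces C2. At the saddle point the angle between the two ring planes comes to 3°; it is about 40° before the turn and about 40° after the turn. The guess for the twist at the start, 53°, lay about 13° too wide. The dihedral angle C10-C4-C12-C2 is 174° in the transition state. Then the two contacts from the forecast. At the saddle point, where C10 meets C11, C6···H11 is down to 2.50 Å. Where N7 passes C2, the nearest approach is H7···H3 at 1.83 Å. At the transition state the angle C4-C12-C11 comes to 121°; it is 122° before the turn and 122° after the turn. On the fluorophenyl side, a turn about C10-C6 comes with the motion. One last line for these notes. The passage with C10 facing C2 was not computed.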